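Begin at the reactant end of the path, where you have the two partners and every bond stands as drawn. Here is the step: `C=C/[CH:1]=[N+:3](/C)[O-:2].CCOC[C:6]#[CH:5]>>C=C[C@H:1]1[N:3](C)[O:2][C:6](COCC)=[CH:5]1`. As drawn, from left to right, this step is a 1,3-dipolar cycloaddition of a nitrone to an alkyne.

Look at the left-hand partner, `C=C/[CH:1]=[N+:3](/C)[O-:2]`. C1 is double-bonded to N3 and carries a carbon-carbon double bond as its substituent. N3 has a formal positive charge and a methyl group, and O2, attached to N3, has a formal negative charge. Now turn to the other partner, `CCOC[C:6]#[CH:5]`. C5 is the terminal carbon of the triple bond and has its hydrogen, while C6 is the inner carbon and bears the ethoxymethyl group.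

Next compare the right-hand side, `C=C[C@H:1]1[N:3](C)[O:2][C:6](COCC)=[CH:5]1`. There C1 is bonded to C5 and O2 to C6. C1-C5 forms and O2-C6 forms, so two bonds form. Walk round the new ring and you pass C1, N3, O2, C6 and C5, then come back to C1. The drawn product holds a ring of five atoms. C1-N3 drops to a single bond. C5-C6 is drawn triple on the left and double on the right, and N3-O2 is drawn single on both sides. You will also notice that the methyl group on N3 and the ethoxymethyl group on C6 stay where they are in the drawing, and that C1 keeps its carbon-carbon double bond. Keep these labels in front of you, as we will use them all the way along.

Now we set out along the path, and you need two conventions. Energies are given in electronic energy at B3LYP-D3(BJ)/def2-SVP in the gas phase and a barrier is counted from the complex of the two partners, unless something else is named. By bond order is meant the Wiberg bond order in the IAO basis, by charge the IAO charge.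

In the calculation, for the pairs C1 and C5, O2 and C6, the point at 3% of the stretch of the path in which the bonds change has an electronic energy at B3LYP-D3(BJ)/def2-SVP in the gas phase of 6.9 kcal/mol above the complex of the two partners, with 2.65 Å for C1-C5 (bond order 0.06), 2.44 Å for O2-C6 (0.07).

How high is the top of the climb? The calculation finds a barrier of 16.1 kcal/mol above the complex of the two partners, in electronic energy at B3LYP-D3(BJ)/def2-SVP in the gas phase. Beside it stands a barrier of 18.1 kcal/mol above the complex of the two partners, in electronic energy at ωB97M-V/def2-TZVP//B3LYP-D3(BJ)/def2-SVP in the gas phase.

Where on the path does the transition state lie? The transition state lies at 41% of the stretch of the path in which the bonds change.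

How far have the bond changes come at that point? Judged by how far the bond changes have come at the transition state, 33% on average (under 40% early, over 60% late), the transition state is early; the per cent of the stretch says where it lies on the way, which is another measure. Along the path the bonds change in one stage.

Now return to C1 and C5, and to O2 and C6: the point at 97% of the stretch of the path in which the bonds change has an electronic energy at B3LYP-D3(BJ)/def2-SVP in the gas phase of 25.2 kcal/mol below the complex of the two partners, with 1.57 Å for C1-C5 (bond order 0.95), 1.46 Å for O2-C6 (0.96). The path goes on beyond the point at 97% of that stretch: the energy there is still 12.0 kcal/mol above the minimum at the product end of the path. The step has a reaction energy of -37.2 kcal/mol between the minima at the two ends of the path, in electronic energy at B3LYP-D3(BJ)/def2-SVP in the gas phase.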